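`[Rh+2:7]<-1<-2<-3<-4(<-[cH]5[cH]1[cH]2[cH-]4[cH]35)([O:2]C(C(C)(C)C)=[O:3])<-[n:6]1c([nH]c(=O)c(C#N)c1-c1[cH:5]cccc1)[NH:4]c1ccc(cc1)C`

Your organic partner is a pyrimidinone, a six-membered ring with two nitrogens, and it sits on Rh7 through its ring nitrogen N6. Here is the step: `[Rh+2:7]<-1<-2<-3<-4(<-[cH]5[cH]1[cH]2[cH-]4[cH]35)([O:2]C(C(C)(C)C)=[O:3])<-[n:6]1c([nH]c(=O)c(C#N)c1-c1[cH:5]cccc1)[NH:4]c1ccc(cc1)C>>[Rh+2:7]<-1<-2<-3<-4<-5(<-[O:2]=C([OH:3])C(C)(C)C)(<-[cH]6[cH]4[cH]3[cH-]1[cH]26)[c:5]1ccccc1-c1c(C#N)c([nH]c([NH:4]c2ccc(C)cc2)[n:6]15)=O`. Before you read it, learn its notation. An arrow in the drawing shows a ligand atom that lends electrons to the metal, and arrows from neighbouring carbons stand together for one side-on hold. The source of both geometries and energies is OrbMol v2 (a neural network potential).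

What sits on the metal? The ligands on Rh7 at the start include cyclopentadienyl and pivalate. The five-membered carbon ring stays on Rh7 from start to end. The carboxylate carbon carries a tertiary butyl group and joins O2 and O3. The whole bears one positive charge overall, and no counterion was included.

Now walk around the organic ring. Its carbon next to N6 carries a phenyl ring, and C5 is the ortho carbon of that phenyl, holding H5. The other carbon next to N6 carries an amino nitrogen with H4 and a methylphenyl group, and the ring also holds a cyano group and a carbonyl.

Which atoms move? In the drawing Rh7-C5 and H5-O3 form while C5-H5 breaks. The step is a carbon-hydrogen cleavage at rhodium in which a bound carboxylate takes the hydrogen. The end holds a new five-membered ring made of Rh7, C5, two carbons and N6, and the carboxylate has become a carboxylic acid that sits on Rh7 through O2.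

The drawing leaves two questions open. Does C5 already reach the metal? At the start C5 touches Rh7, although the drawing gives no bond. Which form of the carboxylate opens the step? The start is the form with one carboxylate arm free, and the cost of getting there from the chelate is not counted.

Now the shape. How does the metal take the carbon? In the reactant form Rh7-C5 is 2.47 Å, at the transition state 2.18 Å, in the product form 2.01 Å. And the hydrogen on its way across? In the reactant form C5-H5 is 1.08 Å, at the saddle point 1.30 Å. At the transition state H5-O3 is 1.35 Å, in the product form 0.98 Å. At the saddle point the angle C5-H5-O3 comes to 168°. At the saddle point the angle O2-Rh7-C5 comes to 101°.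

What happens to the other contacts on the metal? Rh7-O2 moves from 2.04 Å in the reactant form to 2.07 Å at the transition state and to 2.14 Å in the product form. Rh7-N6 is 2.11 Å in the reactant form, 2.09 Å in the transition state and 2.08 Å in the product form. The angle N6-Rh7-C5 is 77° at the transition state and 78° in the product form. How far does H4 stand from the carboxylate? H4···O2 reads 2.1 Å at the saddle, against 1.9 Å in the reactant form and 2.4 Å in the product form.

Now the energies. OrbMol v2 was fitted to ωB97M-V/def2-TZVPD; a small network taught at that level on similar steps corrected its electronic energies. Electronic energies contain no zero-point energy, while a hydrogen moves in this step. Gas-phase electronic energy is meant, measured from the starting minimum. What does the step cost? It takes a climb of 10.4 kcal/mol to the saddle point. The barrier is that of one starting conformer. And where does it finish? The end lies 8.4 kcal/mol below the start. From there, the product form faces an activation barrier of 18.8 kcal/mol for the way back. The remaining steps of the cycle were left out.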